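On seeing the structures, the forecaster thought of a four-centre swap inside one molecule. I start from the same place. The reactant is `C[CH:8](C)[O:6][CH:5](O)[OH:3]`. C5 carries two hydroxyl groups and an isopropoxy group joined through O6. The products are `O[CH:5]=[O:6]` and `C[CH:8](C)[OH:3]`. I read off what must happen. C8-O3 forms. C8-O6 breaks. C5-O3 breaks. C5-O6 rises to a double bond. The reacting atoms C5, O3, C8 and O6 close a ring of four atoms at the transition state.

Now the forecaster's reasoning. The forecaster reasoned that O3 would have to approach C8 from the side that O6 leaves, at a sharp angle to the breaking bond. It reasoned that such a swap at a saturated carbon should be costly. The forecaster thought that the remaining hydroxyl group on C5 should help the developing carbonyl somewhat. It thought that the secondary carbon C8 could tolerate some positive charge during the switch. The barrier was expected in the range that the forecaster judged typical of four-centre eliminations and rearrangements. For the geometry, the forecaster pictured both bonds of O3 as roughly midway between made and unmade. The contact from O3 to C8 was expected to be the longer of the two, since the forecaster thought that the ring would push O3 away from C8. The forecaster reasoned that breaking and making should be of like extent, and that the carbonyl would be only partly developed. From this it concluded where the saddle point should lie on the path.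

I go to the geometry. I take the new bond as my starting point. The optimised saddle point has C8-O3 measuring 2.13 Å at the transition state, against C8-O3 measuring 1.43 Å at the product end of the path. The blind forecast of 2.05 Å for C8-O3 at the transition state was 0.08 Å too short, which counts as a hit.

Next the bond that ties O3 to C5. I commit to its starting value: the calculation finds C5-O3 measuring 1.38 Å at the reactant end of the path. At the top of the path I find C5-O3 measuring 1.50 Å at the transition state. On this distance, the forecast of 1.95 Å for C5-O3 was 0.45 Å too long.

The third bond is the one from C8 to O6. It starts as C8-O6 measuring 1.44 Å at the reactant end of the path. For the saddle point, C8-O6 at the transition state, 2.29 Å, is longer than C8-O3, 2.13 Å.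

Now the height. A convention comes before any energy: the level is B3LYP-D3(BJ)/def2-SVP in the gas phase and the energies are given in electronic energy, unless something else is named; a barrier is counted from the minimum at the reactant end of the path. The climb comes out as a barrier of 64.8 kcal/mol in electronic energy above the minimum at the reactant end of the path at B3LYP-D3(BJ)/def2-SVP in the gas phase. The blind forecast of 53.0 kcal/mol for the barrier in electronic energy above the minimum at the reactant end of the path at B3LYP-D3(BJ)/def2-SVP in the gas phase was 11.8 kcal/mol too low.

One question is left: how far have the bonds come at the top? A word on definitions: charges are IAO charges and bond orders are Wiberg bond orders in the IAO basis. I go bond by bond. C8-O6 has made 70% of its change in bond order at the transition state. C8-O3 has made 34% of its change in bond order, and C5-O3 has made 23% of its change in bond order. Breaking and making at C8 are less alike in extent than the forecaster expected, with C8-O6 well ahead of C8-O3. Over all of them, the three forming and breaking bonds have made 43% of their change in bond order on average. As for the place of the saddle point on the path, the blind forecast that the transition state would be central holds: the saddle point is central.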